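`C/[N:8]=[C:1](\c1cccc(Cl)c1)[O:9][c:5]1ccccc1`

C5-N8 has to be made and C5-O9 has to be broken in `C/[N:8]=[C:1](\c1cccc(Cl)c1)[O:9][c:5]1ccccc1>>C[N:8]([C:1](c1cccc(Cl)c1)=[O:9])[c:5]1ccccc1`.

As drawn, from left to right, this step is a Chapman rearrangement.

What is the starting molecule? It is built around C1, which bears three groups. N8 is joined to C1 by a double bond, O9 is joined to C1 by a single bond, and the third group is a phenyl ring with one chlorine atom, meta to the ring carbon that is bonded to C1. N8 bears a methyl group beside its double bond to C1. O9 links C1 to C5, and C5 is a ring carbon of a second phenyl ring, one with no substituent. The molecule has two six-membered rings and carries no formal charge.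

Which bonds change between the labelled atoms? Four bonds are involved, all around the same four atoms. C5-O9 breaks, and C5-N8 forms, so C5 exchanges O9 for N8 as its partner outside the ring. C1-N8 drops to a single bond. O9-C1 rises to a double bond.

What stays as it was? C5 remains a member of its phenyl ring. The chlorinated ring remains on C1, with its chlorine in the same place, and the methyl group remains on N8. The two sides of the reaction are isomers, made of the same atoms.

What is new in the product? It is an amide: O9 is now a carbonyl oxygen bonded to C1 alone, and N8 bears three carbons, namely C1, C5 and the methyl carbon.

In this class one molecule passes through the saddle point; level, geometries and harmonic frequencies: B3LYP-D3(BJ)/def2-SVP, gas phase; both barriers count from the reactant at its lowest located minimum. The energy that vibrations keep at absolute zero, the zero-point energy, differs between starting point and saddle point: that difference is added. 39.8 kcal/mol in electronic energy, 38.3 kcal/mol with zero-point energy: a correction of -1.5 kcal/mol. In the 127 reactions counted for this class the median correction is -1.7 kcal/mol, four in five from -1.9 kcal/mol to -1.4 kcal/mol. What to try on a further reaction of the class: take off 1.7 kcal/mol, allow a margin of 0.3 kcal/mol; at least four cases in five stayed inside that. What the median correction gives here, 38.1 kcal/mol, misses the computed 38.3 kcal/mol by 0.2 kcal/mol: inside the margin.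

How often such an estimate holds was counted on some computed cases of the class; for further cases it may hold less often.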